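Each partner, as drawn, carries one group beside its reacting atoms. In `FC(F)(F)[C:2]#[N+:3][O-:1]` the trifluoromethyl group sits on C2, C2 is joined to N3 by a triple bond, and N3 carries O1; the formal charges are positive on N3 and negative on O1. In `N#CC[N:7]=[CH2:4]` N7 bears a methylene group that ends in a cyano group, and N7 is joined by a double bond to C4, a methylene end that carries only hydrogens. The cyano group is separated from N7 by that methylene group and is drawn unchanged on both sides of the reaction, as is the trifluoromethyl group on C2.

The two partners join to `N#CC[N:7]1[C:2](C(F)(F)F)=[N:3][O:1][CH2:4]1`, drawn as a five-membered ring. As drawn, from left to right, this step is a 1,3-dipolar cycloaddition of a nitrile oxide to an imine.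

Two bonds form as drawn, C2-N7 and O1-C4. N7-C4 drops to a single bond. C2-N3 is drawn triple in the first partner and double in the ring. Going round the ring from C2, the atoms run N3, O1, C4, N7 and back to C2. The trifluoromethyl group on C2 and the cyano-bearing methylene group on N7 therefore stand on neighbouring ring atoms, and C4 lies between O1 and N7.

What the drawings leave open concerns the path itself: the height of the barrier, the place of the transition state on the path, and the sequence in which the two new bonds change. Two conventions apply from here on. The level is B3LYP-D3(BJ)/def2-SVP in the gas phase and the energies are given in electronic energy, unless something else is named; a barrier is counted from the complex of the two partners. Bond orders are Wiberg bond orders in the IAO basis and charges are IAO charges.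

Where does the transition state lie? The transition state comes at 22% of the stretch of the path in which the bonds change. The atoms to look at there are C2 and N7 on one side and O1 and C4 on the other. 22% into the stretch of the path in which the bonds change, the electronic energy at B3LYP-D3(BJ)/def2-SVP in the gas phase stands at 14.2 kcal/mol above the complex of the two partners; C2-N7 is 1.96 Å long (bond order 0.36), O1-C4 is 2.66 Å long (0.13). In the calculation the barrier of the step is a 14.2 kcal/mol barrier in electronic energy above the complex of the two partners at B3LYP-D3(BJ)/def2-SVP in the gas phase. Beside it stands a 16.6 kcal/mol barrier in electronic energy above the complex of the two partners at ωB97M-V/def2-TZVP//B3LYP-D3(BJ)/def2-SVP in the gas phase.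

How far have C2-N7 and O1-C4 come on average at this saddle point? The two forming bonds have made 23% of their change in bond order at the transition state, on average: by that measure (under 40% early, over 60% late) it is early; where it lies on the way, in per cent of the stretch, is another measure.

Do the two forming bonds change together or one after the other? Along the path C2-N7 changes before O1-C4. C2-N7 is half changed at 29% of the stretch of the path in which the bonds change, and O1-C4 is half changed at 68% of that stretch. The path runs in two stages through a single transition state, with no minimum between them.

The bonds to look at next are once more C2-N7 and O1-C4. 99% into the stretch of the path in which the bonds change, the electronic energy at B3LYP-D3(BJ)/def2-SVP in the gas phase stands at 28.5 kcal/mol below the complex of the two partners; C2-N7 is 1.41 Å long (bond order 1.05), O1-C4 is 1.44 Å long (0.92). The point at 99% of that stretch is not the path's end: its energy stands 5.4 kcal/mol above the minimum at the product end of the path. For the step as drawn, the calculation gives a -33.9 kcal/mol reaction energy in electronic energy between the minima at the two ends of the path at B3LYP-D3(BJ)/def2-SVP in the gas phase.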